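How high is the barrier of this step, and what number does each level of theory give for it?

Let us begin with the drawing, `O=c1o[cH:2][cH:6][cH:8][cH:3]1.CC(=O)O[CH:9]=[CH2:1]>>CC(=O)O[C@H:9]1[C@@H:3]2C(=O)O[C@@H:2]([CH:6]=[CH:8]2)[CH2:1]1`. In the ring of the first molecule, C2 is bonded to the ring oxygen and C3 is bonded to the carbonyl carbon of the ring. C6 and C8 lie between them, each with one hydrogen. In the second molecule, C9 carries the oxygen of the acetate group and C1 is a methylene end. Two bonds form, C3-C9 and C2-C1. C9-C1, C2-C6 and C3-C8 drop to single bonds, and C8-C6 rises to a double bond.

As drawn, from left to right, this step is a Diels-Alder reaction of a 2-pyrone with an alkene.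

The saddle point and the minima on both sides were optimised at B3LYP-D3(BJ)/def2-SVP, and each other level we meet is a single point on those geometries. How high does the saddle point stand at the geometry's own level? What reaction energy belongs to the step there? And what do the other levels give for both?

The setting, unless another is named: electronic energy, B3LYP-D3(BJ)/def2-SVP, the gas phase; a barrier is measured from the separated molecules.

Start with the level of the geometries, where the calculation gives a barrier of 16.0 kcal/mol in electronic energy above the separated molecules at B3LYP-D3(BJ)/def2-SVP in the gas phase. For the whole step there is a reaction energy of -26.1 kcal/mol in electronic energy between the separate, relaxed molecules of the two sides at B3LYP-D3(BJ)/def2-SVP in the gas phase.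

Now take the single points one by one. The first brings a barrier of 25.5 kcal/mol in electronic energy above the separated molecules at B3LYP/6-31G(d)//B3LYP-D3(BJ)/def2-SVP in the gas phase. The whole step then comes to a reaction energy of -18.4 kcal/mol in electronic energy between the separate, relaxed molecules of the two sides at B3LYP/6-31G(d)//B3LYP-D3(BJ)/def2-SVP in the gas phase. From B3LYP-D3(BJ)/def2-SVP to B3LYP/6-31G(d)//B3LYP-D3(BJ)/def2-SVP the barrier, counted from the separated molecules, rises by 9.5 kcal/mol; both barriers are in electronic energy in the gas phase.

The second single point brings a barrier of 20.1 kcal/mol in electronic energy above the separated molecules at M06-2X/def2-TZVP//B3LYP-D3(BJ)/def2-SVP in the gas phase. For the whole step we now have a reaction energy of -27.3 kcal/mol in electronic energy between the separate, relaxed molecules of the two sides at M06-2X/def2-TZVP//B3LYP-D3(BJ)/def2-SVP in the gas phase. From B3LYP-D3(BJ)/def2-SVP to M06-2X/def2-TZVP//B3LYP-D3(BJ)/def2-SVP the barrier, counted from the separated molecules, rises by 4.1 kcal/mol; both barriers are in electronic energy in the gas phase.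

The third single point yields a barrier of 21.0 kcal/mol in electronic energy above the separated molecules at ωB97X-D/6-311+G(d,p)//B3LYP-D3(BJ)/def2-SVP in the gas phase. Beside it stands a reaction energy of -30.2 kcal/mol in electronic energy between the separate, relaxed molecules of the two sides at ωB97X-D/6-311+G(d,p)//B3LYP-D3(BJ)/def2-SVP in the gas phase. From B3LYP-D3(BJ)/def2-SVP to ωB97X-D/6-311+G(d,p)//B3LYP-D3(BJ)/def2-SVP the barrier, counted from the separated molecules, rises by 5.0 kcal/mol; both barriers are in electronic energy in the gas phase.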